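The allylic sulfoxide `N#Cc1ccc([S@:7]([CH2:5][CH:4]=[CH2:9])=[O:6])cc1` carries three groups on its sulfur, S7: the oxygen O6, drawn doubly bonded; the methylene carbon C5, which opens an allyl chain; and a phenyl ring with a cyano group para to the sulfur. The sulfur is drawn with a defined configuration. Along the chain, C5 holds two hydrogens and is bonded to C4; C4 holds one hydrogen and is doubly bonded to the terminal methylene carbon C9. O6 is bonded to S7 alone, and C9 bears two hydrogens beside its bond to C4. The three carbons of the chain carry no substituent; the aryl group on S7 is the one substituent at the reacting atoms, and the cyano group stands on the ring, on none of the reacting atoms. The product is `N#Cc1ccc([S:7][O:6][CH2:9][CH:4]=[CH2:5])cc1`: the same aryl ring on S7, which is now singly bonded to O6, and O6 carries the allyl chain through C9. The step drawn here, read from left to right, is a [2,3]-sigmatropic rearrangement of an allylic sulfoxide or selenoxide (the Mislow-Evans type).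

Read across the arrow, the labels show the chain changing its point of attachment. C9-O6 forms, a new bond between the terminal carbon of the double bond and the sulfoxide oxygen. C5-S7 breaks, and the chain parts from the sulfur. Three further bonds change order in the same step: C4-C5 rises to a double bond, C9-C4 drops to a single bond, and S7-O6 drops to a single bond. C9, the terminal alkene carbon of the reactant, is the saturated carbon bound to oxygen in the product, and C5, bound to sulfur in the reactant, is the terminal alkene carbon of the product. The allyl chain is thus attached through its opposite end. In the product the sulfur has two bonded neighbours, the ring carbon and O6, and no configuration is drawn on it, while the oxygen has gone from one bonded neighbour to two. The cyano group and the ring are the same on both sides of the arrow. At the saddle point the reacting atoms form a ring of five atoms: S7, O6, C9, C4 and C5.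

How far a bond has come means the share that it has made of its change in Wiberg bond order between the path's two ends; energies are electronic, at B3LYP-D3(BJ)/def2-SVP, in the gas phase, counted from the minimum at the reactant end of the path. This step's barrier is 10.7 kcal/mol and its reaction energy -11.1 kcal/mol. The saddle point in numbers: C9-O6 2.14 Å (bond order 0.32) and C5-S7 2.48 Å (bond order 0.33). 45%: so far, on the mean, the two forming and breaking bonds have come at the saddle point; over 96 steps of the class, computed alike, the median is 45%, and the middle eight tenths run from 39% to 49%: this step lies inside that span. These steps split at their median reaction energy, -10.2 kcal/mol: the more downhill half has its saddle points at a median of 43%, the other half at 47%: in this class the bonds have come less far at the saddle points of the more downhill steps; this step is of the more downhill half. Three classes computed alike, in the order of their median reaction energies, each with that median and with the median of how far the bonds have come at its saddle points: 70 steps of the kind a diimide reduction of an alkyne: -89.3 kcal/mol, 15%; this step's own class, 96 steps: -10.2 kcal/mol, 45%; 89 steps of the kind a loss of carbon dioxide from a 1,3,4-oxadiazol-2(3H)-one to a nitrile imine: +38.3 kcal/mol, 70%. In this step's class the bonds have come within 6 points of the class's median in eight of ten or more of the steps: so much to allow for on a next step of the class; less far the more downhill that next step is. A basis as small as def2-SVP describes oxidised sulfur poorly. On the same geometries the more reliable ωB97M-V/def2-TZVP gives this step a barrier of 23.0 kcal/mol and a reaction energy of -1.1 kcal/mol. At ωB97M-V/def2-TZVP the median reaction energy for this step's class would be about -1 kcal/mol in place of -10.2 kcal/mol. By experiment, the equilibrium between an allylic sulfoxide and its sulfenate usually lies on the side of the sulfoxide.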